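A: The problem as set. Take `C[C:9](N/[C:8](C)=[CH:4]/C)=[O:2]>>C[C:9]12N[C:8]1(C)[CH:4](C)[O:2]2`, in which one molecule closes onto itself. How high is the barrier, and where does the saddle point stand between the two sides? The convention: unless something else is named, an energy here is an electronic energy at B3LYP-D3/TZVP in the gas phase, and a barrier is counted from the reactant as the data set optimised it on its own. The energies are the RGD1 data set's own, at B3LYP-D3/TZVP; the set assigned the saddle point to this reaction with a trained classifier and reports no path followed from it at a DFT level; bond orders and charges are ours, at B3LYP-D3(BJ)/def2-SVP on the data set's geometries.

B: Read the structures to me.

A: In the reactant the nitrogen is bonded to C9 and to C8. C9 carries a methyl group and a double bond to O2. C8 carries a methyl group and a double bond to C4, which has a methyl group and one hydrogen. In the product C9-C8 forms and C4-O2 forms. C8-C4 drops to a single bond. C9-O2 drops to a single bond.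

B: What rings does that give?

A: Two rings that share C9 and C8. One has three atoms: C9, the nitrogen and C8. The other has four: C9, C8, C4 and O2. These four are the reacting atoms, and at the transition state they form a ring of four atoms.

B: What would one say about the barrier from the drawing alone?

A: The forecaster reasoned that a four-centre closure of a carbonyl group onto an alkene should be thermally unfavourable. It reasoned that a tether of a single nitrogen atom should make this worse. The forecaster argued that the conjugation of the nitrogen with both double bonds would be given up. It thought that the polarity of the alkene would be mismatched with bonding C4 to oxygen, so that no charge transfer would help. The methyl groups were expected to do little electronically.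

B: And the calculation?

A: For the climb the calculation gives a barrier of 89.2 kcal/mol in electronic energy at B3LYP-D3/TZVP in the gas phase (above the reactant as the data set optimised it on its own). Held against that number, the blind forecast of 78.0 kcal/mol for the barrier in electronic energy at B3LYP-D3/TZVP in the gas phase (above the reactant as the data set optimised it on its own) came out 11.2 kcal/mol too low.

B: How do the two sides compare in energy?

A: The calculation gives a reaction energy of 48.9 kcal/mol in electronic energy at B3LYP-D3/TZVP in the gas phase (between the molecules of the two sides, each as the data set optimised it on its own). For the way back it gives a 40.3 kcal/mol reverse barrier in electronic energy at B3LYP-D3/TZVP in the gas phase (above the product as the data set optimised it on its own).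

B: Now the geometry. What was expected for the two new bonds?

A: The forecaster reasoned that a product so costly in energy should bring a late transition state with both forming bonds rather short. It expected C9-C8 to be the more advanced, because it thought that this bond closes the three-membered ring. It expected C4-O2 to be somewhat longer.

B: What distances does the saddle point show?

A: The calculation gives lengths of 1.69 Å for C9-C8 and 2.06 Å for C4-O2 at the transition state. On the carbon-carbon distance, the forecast of 1.98 Å for C9-C8 came out 0.29 Å too long. On the carbon-oxygen distance, the forecast of 2.15 Å for C4-O2 came out 0.09 Å too long, which counts as a hit.

B: Distances are one gauge. What do the bond orders say?

A: A word on terms: by bond order is meant the Wiberg bond order in the IAO basis, by charge the IAO charge, at B3LYP-D3(BJ)/def2-SVP on the data set's geometries. For the forming bonds the calculation gives a C9-C8 bond order of 0.57 at the transition state and a C4-O2 bond order of 0.39. The two former double bonds show a C8-C4 bond order of 1.18 and a C9-O2 bond order of 1.26.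

B: And as shares of each bond's change?

A: On how far each has come: C9-C8 stands at 63% of its change in bond order, and C4-O2 stands at 39% of its change in bond order. Over both, the two forming bonds have made 51% of their change in bond order on average.

B: Which answers the second question how?

A: By that gauge the saddle point is central.

In short: a barrier of 89.2 kcal/mol in electronic energy at B3LYP-D3/TZVP in the gas phase (above the reactant as the data set optimised it on its own); a central transition state.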